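The bonds to make and to break, by their atom labels, can be read straight off `COc1ccc([C:3]#[N+:2][S-:5])cc1.[CH:7]#[CH:1]>>COc1ccc(-[c:3]2[n:2][s:5][cH:1][cH:7]2)cc1`. As drawn, from left to right, this step is a 1,3-dipolar cycloaddition of a nitrile sulfide to an alkyne.

C3-C7 and S5-C1 are the two bonds to make, and no bond is broken outright. Two drawn triple bonds give up order instead: C3-N2 in the nitrile sulfide and C7-C1 in the alkyne. The first molecule is a chain of three atoms, C3, N2 and S5, attached to a benzene ring through C3. C3 is triple-bonded to N2, and N2 is singly bonded to S5. N2 carries the formal positive charge and S5 the formal negative charge, so the molecule as a whole is neutral. C3 bears the benzene ring and no hydrogen, while S5 bears nothing beyond N2. The one other substituent is a methoxy group, para to C3 on the benzene ring.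

The second molecule is acetylene: C7 and C1 joined by a triple bond, each with one hydrogen and no other group. Both alkyne carbons carry the same thing, and the labels alone tell them apart. As drawn, the pairing joins the two ends of the three-atom chain to the two ends of the alkyne, C3 to C7 and S5 to C1. N2 gains no new partner and stays between C3 and S5.

The product is an isothiazole. What is new in it is a five-membered ring running C3, N2, S5, C1, C7 and back to C3. C3 bears the methoxyphenyl group, C7 and C1 each bear their hydrogen, S5 has a ring neighbour on each side, and the formal charges are gone.

Geometries from B3LYP-D3(BJ)/def2-SVP; on them electronic energies in the gas phase, barriers from the separated molecules. 12.0 kcal/mol at M06-2X/def2-TZVP, 10.6 kcal/mol at ωB97M-V/def2-TZVP: this step's barrier moves by -1.4 kcal/mol between the two. Of its class 298 steps are computed alike: for them that move has a median of -1.8 kcal/mol, and eight of ten lie between -2.5 kcal/mol and -1.2 kcal/mol: this step lies inside that span. For a next step of this class computed alike: add the class's median to the barrier at M06-2X/def2-TZVP and allow for 0.7 kcal/mol: so near the sum came to the barrier at ωB97M-V/def2-TZVP in eight of ten or more of these steps. Held against this step: the sum, 10.2 kcal/mol, lies 0.4 kcal/mol from the barrier at ωB97M-V/def2-TZVP, 10.6 kcal/mol: inside the allowance.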